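Which groups sit on the reacting atoms? Read them off the drawing: `[CH:5]#[N+:8][CH2-:2].C[C:9]#[C:6]c1ccccc1Cl>>C[C:9]1=[C:6](c2ccccc2Cl)[CH:5]=[N:8][CH2:2]1`. As drawn, from left to right, this step is a 1,3-dipolar cycloaddition of a nitrile ylide to an alkyne.

Take the ylide on the left. C5 carries one hydrogen and a triple bond to N8, and N8 holds the formal positive charge. N8 is also bonded to C2, a methylene end with the formal negative charge. Now look at the alkyne, whose two triple-bonded carbons are C6 and C9. A methyl group stands on C9. On C6 stands a phenyl ring with a chlorine on the ring carbon next to the one bonded to C6. What do you find on the right? The product is a neutral five-membered ring with one nitrogen atom. Which bonds are new? Two bonds form: C5-C6 joins the carbon with the hydrogen to the carbon with the chlorophenyl ring, and C2-C9 joins the methylene end to the carbon with the methyl group. Which bonds are gone? As drawn, none breaks outright. C6-C9 is triple on the left and double on the right, and the carbon-nitrogen bond at C5 is likewise triple on the left and double on the right. And the formal charges? The product carries none.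

By reaction energy is meant the difference between the separate, relaxed molecules of the two sides; the comparison is of electronic energies in the gas phase; both levels are run on one set of geometries, from B3LYP-D3(BJ)/def2-SVP. This step's reaction energy is -89.4 kcal/mol at B3LYP-D3(BJ)/def2-SVP and -84.0 kcal/mol at B3LYP-D3(BJ)/def2-TZVP, a shift of +5.4 kcal/mol. For this class (296 counted steps), the median shift is +5.6 kcal/mol and eight of ten fall between +5.1 kcal/mol and +6.4 kcal/mol; this step is among those counted and lies inside that span. Given a further step of the class, add 5.6 kcal/mol to the value at B3LYP-D3(BJ)/def2-SVP, and the result estimates that step's reaction energy at B3LYP-D3(BJ)/def2-TZVP, give or take 0.8 kcal/mol, as far as that span reaches from the median; it is the shift's spread that the margin measures: how near either level comes to the true value is another matter. This step by the rule: -89.4 kcal/mol plus 5.6 kcal/mol comes to -83.8 kcal/mol; at B3LYP-D3(BJ)/def2-TZVP the calculation gives -84.0 kcal/mol, 0.2 kcal/mol away, inside the margin. With the geometries unchanged, a better level, ωB97M-V/def2-TZVP, gives this step a reaction energy of -93.5 kcal/mol.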